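Start with what the drawing shows. In `C1CC1[N+:1](=[CH2:8])[O-:2]` the nitrogen N1 carries a cyclopropyl group, a formal positive charge, a double bond to the methylene carbon C8 and a single bond to the negatively charged oxygen O2. C8 bears nothing but hydrogens. The other molecule, `C1[CH:7]=[CH:3]1`, is a three-membered ring whose double bond joins C7 and C3; each of these two carbons has one hydrogen and shares the ring's single methylene group.

The product `C1CC1[N:1]1[CH2:8][C@H:7]2C[C@H:3]2[O:2]1` tells what has to happen. C8-C7 forms and O2-C3 forms. C8-N1 drops to a single bond, and C7-C3 drops to a single bond as well. The three-membered carbon ring stays intact and ends up fused to the new ring that holds nitrogen and oxygen, with the cyclopropyl group still on N1. At the saddle point the reacting atoms form a ring of five atoms, and the approach is exo.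

How high is the climb to that saddle point? How does the number depend on the level that is asked? One convention has to stand at the start: unless something else is named, an energy here is an electronic energy at B3LYP-D3(BJ)/def2-SVP in the gas phase, and a barrier is counted from the separated molecules. The saddle point and the minima on both sides were optimised at that level, and every other level is a single point on those structures.

On its own geometries, the calculation finds a 1.1 kcal/mol barrier in electronic energy above the separated molecules at B3LYP-D3(BJ)/def2-SVP in the gas phase. The product side comes out as a -55.8 kcal/mol reaction energy in electronic energy between the separate, relaxed molecules of the two sides at B3LYP-D3(BJ)/def2-SVP in the gas phase.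

What happens with the same name minus its correction term? The answer is a 7.1 kcal/mol barrier in electronic energy above the separated molecules at B3LYP/def2-SVP//B3LYP-D3(BJ)/def2-SVP in the gas phase; in electronic energy in the gas phase, the change from B3LYP-D3(BJ)/def2-SVP to B3LYP/def2-SVP//B3LYP-D3(BJ)/def2-SVP raises the barrier, counted from the separated molecules, by 6.1 kcal/mol. The reaction itself is then a -51.1 kcal/mol reaction energy in electronic energy between the separate, relaxed molecules of the two sides at B3LYP/def2-SVP//B3LYP-D3(BJ)/def2-SVP in the gas phase.

Next in line is a level of another family, which yields a 5.2 kcal/mol barrier in electronic energy above the separated molecules at M06-2X/6-311+G(d,p)//B3LYP-D3(BJ)/def2-SVP in the gas phase. Against the geometry's own level, in electronic energy in the gas phase, the change from B3LYP-D3(BJ)/def2-SVP to M06-2X/6-311+G(d,p)//B3LYP-D3(BJ)/def2-SVP raises the barrier, counted from the separated molecules, by 4.1 kcal/mol. For the whole step it returns a -58.4 kcal/mol reaction energy in electronic energy between the separate, relaxed molecules of the two sides at M06-2X/6-311+G(d,p)//B3LYP-D3(BJ)/def2-SVP in the gas phase.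

One level remains, and for the whole step it has a -56.8 kcal/mol reaction energy in electronic energy between the separate, relaxed molecules of the two sides at ωB97X-D/def2-TZVP//B3LYP-D3(BJ)/def2-SVP in the gas phase. For the climb it has a 7.1 kcal/mol barrier in electronic energy above the separated molecules at ωB97X-D/def2-TZVP//B3LYP-D3(BJ)/def2-SVP in the gas phase. As for the difference, in electronic energy in the gas phase, the change from B3LYP-D3(BJ)/def2-SVP to ωB97X-D/def2-TZVP//B3LYP-D3(BJ)/def2-SVP raises the barrier, counted from the separated molecules, by 6.0 kcal/mol.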